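`C[c:4]1o[c:1](=O)[nH:9][c:6]1O`

Bonds first. C1-C4 forms. N9-C1 breaks. That is the skeleton of the step, and I write it down: `C[c:4]1o[c:1](=O)[nH:9][c:6]1O>>[H]/[N:9]=[C:6](\O)[C:4]1(C)O[C:1]1=O`.

I read the reactant, `C[c:4]1o[c:1](=O)[nH:9][c:6]1O`. It is a five-membered ring. C4 carries the methyl group and is joined to the ring oxygen. That oxygen is joined to C1, the carbonyl carbon. C1 is joined to N9, which bears a hydrogen. N9 is joined to C6, which bears the hydroxyl group. C6 is joined to C4, and the ring is complete.

Now the product, `[H]/[N:9]=[C:6](\O)[C:4]1(C)O[C:1]1=O`. C4, the ring oxygen and C1 make a three-membered ring. C1 keeps its carbonyl oxygen. C4 keeps its methyl group and holds C6 as a substituent outside the ring. N9-C6 rises to a double bond. C6-C4 drops to a single bond. N9 keeps its hydrogen and C6 its hydroxyl group.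

At the saddle point the reacting atoms C1, C4, C6 and N9 form a ring of four atoms. I commit to that and go on.

I need an energy scale. My convention: barriers are counted from the minimum at the reactant end of the path; unless something else is named they are given in electronic energy, in the gas phase, at B3LYP-D3(BJ)/def2-SVP. The saddle point and the minima on both sides were optimised at B3LYP-D3(BJ)/def2-SVP; every other level is a single point on those structures.

What do I want to know? What does the dispersion term do to the barrier? What does each of the two other levels do to it? How high is the barrier at each level? What is the reaction energy?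

The dispersion term comes up now: at B3LYP-D3(BJ)/def2-SVP, in electronic energy, the D3(BJ) dispersion term moves the barrier, counted from the minimum at the reactant end of the path, by 0.3 kcal/mol, which counts as about the same.

Then the next level: in electronic energy in the gas phase, the change from B3LYP-D3(BJ)/def2-SVP to M06-2X/def2-TZVP//B3LYP-D3(BJ)/def2-SVP moves the barrier, counted from the minimum at the reactant end of the path, by 0.5 kcal/mol, which counts as about the same.

Then the remaining one: in electronic energy in the gas phase, the change from B3LYP-D3(BJ)/def2-SVP to ωB97M-V/def2-TZVP//B3LYP-D3(BJ)/def2-SVP lowers the barrier, counted from the minimum at the reactant end of the path, by 1.3 kcal/mol.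

Now the barriers themselves, in the same order. The geometry's own level yields a barrier of 71.7 kcal/mol in electronic energy above the minimum at the reactant end of the path at B3LYP-D3(BJ)/def2-SVP in the gas phase. With the dispersion term left off I get a barrier of 71.4 kcal/mol in electronic energy above the minimum at the reactant end of the path at B3LYP/def2-SVP//B3LYP-D3(BJ)/def2-SVP in the gas phase. The single points then show a barrier of 72.2 kcal/mol in electronic energy above the minimum at the reactant end of the path at M06-2X/def2-TZVP//B3LYP-D3(BJ)/def2-SVP in the gas phase. The list closes with a barrier of 70.4 kcal/mol in electronic energy above the minimum at the reactant end of the path at ωB97M-V/def2-TZVP//B3LYP-D3(BJ)/def2-SVP in the gas phase.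

Now the reaction energies, same order again. The optimised minima are separated by a reaction energy of 34.0 kcal/mol in electronic energy between the minima at the two ends of the path at B3LYP-D3(BJ)/def2-SVP in the gas phase. Next to it stands a reaction energy of 34.2 kcal/mol in electronic energy between the minima at the two ends of the path at B3LYP/def2-SVP//B3LYP-D3(BJ)/def2-SVP in the gas phase. The third entry is a reaction energy of 32.8 kcal/mol in electronic energy between the minima at the two ends of the path at M06-2X/def2-TZVP//B3LYP-D3(BJ)/def2-SVP in the gas phase. The fourth entry is a reaction energy of 31.2 kcal/mol in electronic energy between the minima at the two ends of the path at ωB97M-V/def2-TZVP//B3LYP-D3(BJ)/def2-SVP in the gas phase.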